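Question: the diene `C=CC(=C)Br` and the cyclic imide `O=C1C=CC(=O)N1` can combine along an endo path and an exo path; which bonds change on each, how high is each barrier, and what sets the two transition states apart?

Begin with what the paths share. Both start from the same two molecules, written with labels as `Br[C:5]([CH:7]=[CH2:4])=[CH2:3]` and `O=C1NC(=O)[CH:9]=[CH:8]1`. In the diene, C5 carries the bromine atom and is joined to the methylene end C3 by a double bond. C5 is also joined to C7 by a single bond, and C7 holds the second methylene end, C4, by a double bond. In the imide, C8 and C9 form the ring's carbon-carbon double bond, and each of them has a carbonyl group as its neighbour.

The list of changing bonds is the same on both paths. C4-C8 forms and C3-C9 forms. C7-C5 rises to a double bond. C4-C7 drops to a single bond, C5-C3 drops to a single bond, and C8-C9 drops to a single bond. At either transition state the reacting atoms C3, C5, C7, C4, C8 and C9 form a ring of six atoms. The whole change on the endo path is `Br[C:5]([CH:7]=[CH2:4])=[CH2:3].O=C1NC(=O)[CH:9]=[CH:8]1>>O=C1NC(=O)[C@H:9]2[CH2:3][C:5](Br)=[CH:7][CH2:4][C@@H:8]12`.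

The fork therefore lies in the shape of the transition state. The endo path ends in `O=C1NC(=O)[C@@H]2CC=C(Br)C[C@H]12`, the exo path in `O=C1NC(=O)[C@@H]2CC(Br)=CC[C@H]12`. These drawn products are mirror images, and each path gives both enantiomers. Three things are open. How far have the two new bonds come at each transition state? How high is each barrier? How do the reaction energies of the two paths stand to each other?

The bonds are taken up at once, and for them a convention is needed: by bond order is meant the Wiberg bond order in the IAO basis, by charge the IAO charge, at B3LYP-D3(BJ)/def2-SVP. The bromine atom stands on C5, next to C3, and the two ends of the diene are unlike as drawn. Which of the two new bonds has come further? On the endo path, C3-C9 and C4-C8 are about equally far along at the endo transition state. Turning to the other path, at the exo transition state, C3-C9 and C4-C8 are about equally far along. Where along the way from starting molecules to product do the saddle points lie? By the computed bond orders, the transition state is early in both paths. Setting the progress of the bonds and the atomic charges side by side, the two paths are about the same in the share of its change in bond order that C4-C8 has made, the share of its change in bond order that C3-C9 has made, the charge on C4, the charge on C3, the charge on C8 and the charge on C9, all at the transition state.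

Now the energies, with their convention stated once: unless something else is named, an energy here is an electronic energy at ωB97M-V/def2-TZVP on geometries from B3LYP-D3(BJ)/def2-SVP in the gas phase, and a barrier is counted from the separated molecules. Both barriers are counted from the same pair of molecules, which gives them a common zero. According to the calculation, going from the exo path to the endo path lowers the barrier in electronic energy above the separated molecules at ωB97M-V/def2-TZVP//B3LYP-D3(BJ)/def2-SVP in the gas phase by 2.1 kcal/mol, from 15.0 kcal/mol to 12.9 kcal/mol. The verdict reads that the endo path is favoured over the exo path, of the paths computed.

How do the products stand to the starting molecules? For the two product sides, the reaction energy in electronic energy between the separate, relaxed molecules of the two sides at ωB97M-V/def2-TZVP//B3LYP-D3(BJ)/def2-SVP in the gas phase on the exo path, -48.7 kcal/mol, is higher than that on the endo path, -50.7 kcal/mol. This gap between the two enantiomers can only come from the conformers computed.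

What does the gap between the barriers look like at the level of the geometries themselves? There, the barrier in electronic energy above the separated molecules at B3LYP-D3(BJ)/def2-SVP in the gas phase on the exo path, 8.5 kcal/mol, is higher than that on the endo path, 6.0 kcal/mol.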